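The part that moves is a carbonyl carbon joined to a ring nitrogen, and we put two of these on the board. First comes compound P, `c1cc2c(c([NH:5][C@H]3CC[CH2:2][N:4]([CH2:6]3)[C:1](=[O:7])[CH:3]3CCN(C)CC3)ncn2)cc1-c1cc(C#N)c(nc1)OC`, with C1 bearing O7 and joined to N4 of a piperidine ring and to C3 of a second piperidine ring that carries a methyl group on its nitrogen. Then comes compound Q, `[C:10](=[O:14])([N:9]1[CH2:11][C@@H](CC[CH2:13]1)C[NH:12]C(OC(C)(C)C)=O)[C@@H:8]1COC(=O)N1Cc1ccc(C)cc1`, with C10 bearing O14 and joined to N9 of a piperidine ring and to C8 of an oxazolidinone ring. In each the step is a turn around the carbon-nitrogen bond in a tertiary amide. In both drawings the ring nitrogen at the axis sits between two methylene carbons, and one of these neighbours a ring carbon bearing an arm with a nitrogen-hydrogen group. Both geometries and energies stem from OrbMol v2, which is a neural network potential. The drawings part ways in what else the carbonyl carries and in the arm. C3 belongs to a saturated amine ring, while C8 sits in a ring with its own carbonyl group. H5 is on a nitrogen joined directly to the piperidine ring and to a fused aromatic ring system, while H12 is on a carbamate nitrogen held a methylene away from the ring.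

We take compound P first. The side of O7 of compound P is held by C2 before the turn and by C6 after the turn. C1-C3 of compound P turns as well on the way. C1-N4 of compound P is 1.37 Å before the turn, 1.43 Å in the transition structure and 1.36 Å after the turn. The distance H5···O7 of compound P reads 1.9 Å at the transition state, against 3.5 Å before the turn and 2.0 Å after the turn.

Now we go through compound Q on the same terms. C11 and C13 of compound Q trade places: C11 is on the side of O14 before the turn, C13 after the turn. The group joined through C8-C10 of compound Q turns as well. Before the turn C10-N9 of compound Q is 1.35 Å, at the saddle point 1.43 Å, after the turn 1.36 Å. The contact H12···O14 of compound Q goes from 2.3 Å before the turn to 5.6 Å at the transition state and to 6.2 Å after the turn.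

OrbMol v2 aims to copy ωB97M-V with def2-TZVPD. We turn from distances to energies. Barriers start from the starting form, in gas-phase electronic energy. We read a barrier of 14.6 kcal/mol for compound P and a barrier of 19.7 kcal/mol for compound Q. One starting conformer of each molecule was followed. The end of compound P lies 2.7 kcal/mol above the start, and the step of compound Q ends 6.2 kcal/mol above its start. The barrier of compound Q is 5.1 kcal/mol higher than that of compound P. The oxazolidinone ring and the carbamate arm belong to compound Q alone, and the methylated ring and the fused aromatic system to compound P alone. These are different molecules, so a gap in barrier need not come from the axis alone. A last line goes on the board. A single saddle point was found for each molecule, and others may exist.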